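`c1cc2cc(-c3ccc([CH:5]=[O:1])cn3)ccc2[nH]1.[MnH:7]<-1<-2(<-[C-]#[O+])(<-[P:4](CC[NH:6]1CC[P:8]2(C)C)(C)C)<-[C-]#[O+]`

Next to the metal Mn7 sit the hydride H7 and the donor atoms N6, P4 and P8, in the step drawn here: `c1cc2cc(-c3ccc([CH:5]=[O:1])cn3)ccc2[nH]1.[MnH:7]<-1<-2(<-[C-]#[O+])(<-[P:4](CC[NH:6]1CC[P:8]2(C)C)(C)C)<-[C-]#[O+]>>[Mn+:7]<-1<-2(<-[C-]#[O+])(<-[P:8](C)(C)CC[NH:6]2CC[P:4]1(C)C)<-[C-]#[O+].c1cc2cc(-c3ccc([CH2:5][O-:1])cn3)ccc2[nH]1`. At the start Mn7 carries two carbon monoxide ligands and an amine pincer with two dimethylphosphino arms. The partner is an aldehyde: C5 carries O1 and stands on a pyridine ring, and that ring bears an indole group at the carbon beside the ring nitrogen. A neural network potential named OrbMol v2 produced coordinates and energies. As drawn, C5-H7 forms, and Mn7-H7 breaks. The change drawn is a hydride transfer from manganese to a carbonyl carbon, which gives an ion pair. The drawing carries the charges too: manganese appears as a cation after the step, and O1 appears as an alkoxide oxygen on C5.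

The drawing leaves several matters open. How do the partners stand before the hydride moves? How far along is H7 on its way from Mn7 to C5 in the transition state, and what angle does it make there? Does O1 find H6 on the way? Does H7 lose all contact with the metal after the step?

Before the step, the picture is brief. At the start the two molecules lie together as one complex. No bond lengths are given for the start and the end, as too few were checked.

Turning to the saddle point, the hydride comes first. C5-H7 is 1.66 Å at the transition state, and at the transition state Mn7-H7 reads 1.67 Å. At the transition state the angle Mn7-H7-C5 comes to 147°. On the aldehyde side, O1-C5 is 1.24 Å in the transition structure, and O1···H6 is 1.89 Å at the saddle point. For the amine, N6-H6 comes to 1.03 Å in the transition state, and Mn7-N6 stands at 2.14 Å in the transition state. The phosphino arms complete the set: at the saddle point Mn7-P4 reads 2.25 Å, and Mn7-P8 is 2.25 Å in the transition structure.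

After the step, C5 holds the former H7, O1 and the pyridine ring. At the end H7 still bridges to Mn7, a contact that is not drawn. H6 stays on N6, and at the end it holds O1 in an ion pair, and its own move was not followed.

The energies remain. OrbMol v2 approximates ωB97M-V/def2-TZVPD; a small network trained at that level on like steps corrected its electronic energies. All three points were computed as singlets. The measure is gas-phase electronic energy, from the starting form. In this case the hydride transfer takes a climb of 3.8 kcal/mol to the saddle point. The barrier is counted from a single arrangement and conformer of the partners, and a lower one may exist. The end minus the start comes to -0.2 kcal/mol, and the two count as level. Zero-point energy is not part of the electronic energies, while a hydrogen moves in this step. The earlier and later steps of the cycle were not computed.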